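Where between reactants and products does the transition state lie when a sulfur anion meets a disulfide and another sulfur departs? The reaction as drawn is `C1CC1[S-:1].C[S:2][S:6]c1ccoc1>>c1cc([S:6][S:1]C2CC2)co1.C[S-:2]`. As drawn, from left to right, this step is a thiol-disulfide exchange, in which a thiolate attacks one sulfur of a disulfide and the other sulfur leaves as a thiolate. This calculation treats one thiolate anion and one disulfide in a continuum model of the solvent, with no explicit solvent molecule and with no thiol or added base. Here, partner A is `[S-:1]C1CC1`, which bears S1, and partner B is `C[S:2][S:6]c1ccoc1`, which bears S2 and S6.

Partner A consists of a three-membered carbon ring with a single sulfur substituent, and that sulfur bears the formal negative charge. Partner B is neutral and carries a methyl group at one end of its sulfur-sulfur link and a five-membered ring containing one oxygen at the other. The methyl group stands on S2, and the oxygen ring stands on S6 through a ring carbon. Comparing the two sides of the arrow, S1-S6 forms and S6-S2 breaks, so S6 is the atom that changes its sulfur neighbour while keeping its ring. Each side of the arrow holds one anion and one neutral molecule, and on the product side the formal negative charge stands on S2, which departs with its methyl group.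

Several questions stay open. How long are the two bonds at the saddle point, how far has each come, and which partner gives up electrons on the way there? Throughout, bond orders are Wiberg bond orders in the IAO basis and charges are IAO charges, at B3LYP-D3(BJ)/ma-def2-SVP (with p functions on hydrogen).

How long are the bonds? S1-S6 at the transition state, 2.51 Å, and S6-S2, 2.54 Å, are about the same. For scale, the breaking bond begins at an S6-S2 distance of 2.11 Å at the reactant end of the path, and the forming bond ends at an S1-S6 distance of 2.15 Å at the product end of the path. What do the bond orders say at the saddle point? The optimised structure has an S1-S6 bond order of 0.48 at the transition state and an S6-S2 bond order of 0.45. S1-S6 has made 53% of its change in bond order, and S6-S2 has made 56% of its change in bond order. This is a central transition state. The saddle point has a single imaginary frequency of 98i cm-1. Which bond carries the motion across it? S1-S6 makes up 48% of the stretching of the two forming and breaking bonds in the imaginary mode, and S6-S2 makes up 52% of the stretching of the two forming and breaking bonds in the imaginary mode.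

Which of the two frontier pairs lies closer? The gap from the HOMO of partner B to the LUMO of partner A at B3LYP-D3(BJ)/ma-def2-SVP (with p functions on hydrogen), 7.2 eV, is larger than the gap from the HOMO of partner A to the LUMO of partner B at B3LYP-D3(BJ)/ma-def2-SVP (with p functions on hydrogen), 3.4 eV. Which partner gives up electrons on the way? Partner A has given up 0.54 e of charge at the transition state, and partner B has taken up 0.54 e of charge at the transition state. The attacking sulfur has a charge of -0.87 e on S1 at the reactant end of the path and a charge of -0.39 e on S1 at the transition state. The leaving sulfur has a charge of -0.01 e on S2 at the reactant end of the path and a charge of -0.43 e on S2 at the transition state.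

How high is the climb to this point? What follows is electronic energy at ωB97M-V/def2-TZVP on geometries from B3LYP-D3(BJ)/ma-def2-SVP (with p functions on hydrogen) in a conductor-like polarizable continuum model of water, with each barrier counted from the separated molecules, wherever nothing else is named; the geometries were optimised in that medium too. The calculation gives a barrier that comes to 8.3 kcal/mol in electronic energy above the separated molecules at ωB97M-V/def2-TZVP//B3LYP-D3(BJ)/ma-def2-SVP (with p functions on hydrogen) in a conductor-like polarizable continuum model of water. Where does the step end? The step closes with a 1.4 kcal/mol reaction energy in electronic energy between the separate, relaxed molecules of the two sides at ωB97M-V/def2-TZVP//B3LYP-D3(BJ)/ma-def2-SVP (with p functions on hydrogen) in a conductor-like polarizable continuum model of water.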